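Begin with the drawing, the one thing here that needs no trust: `c1coc([C:2]2=[CH:5][C@@H:6]3O[C@H:7]2[CH:1]=[CH:4]3)n1>>o1[cH:7][cH:1][cH:4][cH:6]1.c1coc([C:2]#[CH:5])n1`. What sits on the reacting atoms? An oxazole ring, a five-membered ring with one nitrogen and one oxygen, hangs on C2 through the ring carbon between those two heteroatoms. C5, the other end of the C5-C2 double bond, carries a hydrogen. C6 and C7 are the bridgeheads, each with a hydrogen, and an oxygen bridge links them. C1 stands on C7 and C4 stands on C6, each with a hydrogen, and these two carbons make up the second double bond of the bicycle.

What has to change? Two bonds break as drawn, C7-C2 and C6-C5, and each of them runs from a bridgehead to one end of the C5-C2 double bond. On the right-hand side, C5-C2 is the triple bond of the alkyne. In the furan, C7-C1 and C4-C6 gain double-bond character, while C1-C4 drops to a single bond. The oxygen bridge stays in place, with both of its carbon-oxygen bonds present in the furan. No bond of the oxazole ring stands among those that change.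

The step drawn here, read from left to right, is a retro-Diels-Alder loss of an alkyne from a 7-oxanorbornadiene to a furan.

What could be argued from the structures alone? From them one would expect a single cyclic transition state with no intermediate, and the path should run in one stage. The forecaster reasoned that the cost should lie in breaking two carbon-carbon single bonds and in forming the alkyne. It thought that the furan that forms should ease the climb, and it assumed that the oxygen bridge would weaken the bonds at the bridgeheads. The forecaster reasoned that the oxazole would spread a developing radical or partial charge at C2, whereas C5 should gain no such help. C7-C2 should therefore change before C6-C5. The forecaster judged the reaction roughly thermoneutral, and it concluded that the transition state should sit near the middle of the path.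

Those are arguments, and each needs a number to test it. Any height needs its terms fixed: energies are given in electronic energy at B3LYP-D3(BJ)/def2-SVP in the gas phase, unless something else is named, and a barrier is counted from the minimum at the reactant end of the path. For the bonds, by bond order is meant the Wiberg bond order in the IAO basis, by charge the IAO charge.

Take the two carbon-carbon bonds that must go and ask how long they are and what bond order each carries near the start of the stretch. At 1% of the stretch of the path in which the bonds change the electronic energy at B3LYP-D3(BJ)/def2-SVP in the gas phase is 6.8 kcal/mol above the minimum at the reactant end of the path, with C7-C2 at 1.64 Å (bond order 0.89), C6-C5 at 1.64 Å (0.92).

Does the path pass through an intermediate on its way, or over a single top? The blind forecast that the path would run in one stage holds: the path has a single stage.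

Where on the path does that top lie? The transition state comes at 49% of the stretch of the path in which the bonds change. The geometry there is what to inspect next: how long are the two breaking bonds at the saddle point, and what bond order remains in each?

At 49% of the stretch of the path in which the bonds change the electronic energy at B3LYP-D3(BJ)/def2-SVP in the gas phase is 35.8 kcal/mol above the minimum at the reactant end of the path, with C7-C2 at 2.16 Å (bond order 0.36), C6-C5 at 2.15 Å (0.40).

How much does it cost to get up there? The calculation gives a 35.8 kcal/mol barrier in electronic energy above the minimum at the reactant end of the path at B3LYP-D3(BJ)/def2-SVP in the gas phase. A second reading of the same top comes out as a 41.3 kcal/mol barrier in electronic energy above the minimum at the reactant end of the path at ωB97M-V/def2-TZVP//B3LYP-D3(BJ)/def2-SVP in the gas phase. The blind forecast of 30.0 kcal/mol for the barrier in electronic energy above the minimum at the reactant end of the path at B3LYP-D3(BJ)/def2-SVP in the gas phase lies 5.8 kcal/mol under the calculated value.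

As for the sequence, the blind forecast that C7-C2 would change before C6-C5 along the path does not hold: along the path C7-C2 and C6-C5 change together. Can that be checked bond by bond? C7-C2 is half changed at 42% of the stretch of the path in which the bonds change, and C6-C5 is half changed at 43% of that stretch. C7-C2 and C6-C5 are about equally far along at the transition state.

The position of the transition state comes next: the blind forecast that the transition state would be central does not hold: judged by how far the bond changes have come, the transition state is late.

Now the other side of the top. What is left of the two bonds at the last point worth inspecting, and what does the energy stand at there? At 96% of the stretch of the path in which the bonds change the electronic energy at B3LYP-D3(BJ)/def2-SVP in the gas phase is 23.2 kcal/mol above the minimum at the reactant end of the path, with C7-C2 at 2.62 Å (bond order 0.05), C6-C5 at 2.64 Å (0.06). At 96% of that stretch the path is not yet at its end: the energy there lies 9.8 kcal/mol above the minimum at the product end of the path. The calculation arrives at a 13.4 kcal/mol reaction energy in electronic energy between the minima at the two ends of the path at B3LYP-D3(BJ)/def2-SVP in the gas phase. At this level and between these minima, the step is more uphill than the forecaster's guess of a roughly thermoneutral reaction.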